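Student: If I quote a barrier for this cycloaddition, how far does the number depend on the level at which it was evaluated?

Tutor: Let us begin with the two molecules as they are drawn. In `c1ccc([CH:8]=[N+:5]=[N-:9])cc1` the carbon C8 carries a phenyl ring and one hydrogen, and it is joined to N5, which bears the formal positive charge; the terminal N9 bears the formal negative charge. In `COC[CH:4]=[CH2:3]` the alkene carbon C4 carries the methoxymethyl group, while C3 is a plain methylene end. The product `COC[C@H:4]1[C@H:8](c2ccccc2)[N:5]=[N:9][CH2:3]1` tells us what has to happen. C8-C4 forms and N9-C3 forms, so the phenyl-bearing carbon ends up next to the carbon with the methoxymethyl group, and the terminal nitrogen is joined to the methylene carbon. C4-C3 drops to a single bond, and so does C8-N5. At the saddle point the reacting atoms C8, N5, N9, C3 and C4 form a ring of five atoms.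

The saddle point and the minima on both sides were optimised at B3LYP-D3(BJ)/def2-SVP in the gas phase; each further level is a single point on those structures. Two things are open. How high is the barrier at the level of the geometries, and what does each further level give for it?

A convention comes before any energy: energies are given in electronic energy at B3LYP-D3(BJ)/def2-SVP in the gas phase, unless something else is named, and a barrier is counted from the separated molecules. For the approach of the two molecules to the saddle point the calculation finds a 10.2 kcal/mol barrier in electronic energy above the separated molecules at B3LYP-D3(BJ)/def2-SVP in the gas phase. The ring closure itself has a reaction energy in electronic energy between the separate, relaxed molecules of the two sides at B3LYP-D3(BJ)/def2-SVP in the gas phase that comes to -31.6 kcal/mol.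

Now the other levels, one name at a time. The single points give a 16.2 kcal/mol barrier in electronic energy above the separated molecules at M06-2X/def2-TZVP//B3LYP-D3(BJ)/def2-SVP in the gas phase. As for the shift, set against B3LYP-D3(BJ)/def2-SVP, M06-2X/def2-TZVP//B3LYP-D3(BJ)/def2-SVP raises the barrier, counted from the separated molecules, by 6.0 kcal/mol, both in electronic energy in the gas phase. Here the product side comes with a reaction energy in electronic energy between the separate, relaxed molecules of the two sides at M06-2X/def2-TZVP//B3LYP-D3(BJ)/def2-SVP in the gas phase that comes to -33.0 kcal/mol.

Next in the row, the same structures yield a 14.4 kcal/mol barrier in electronic energy above the separated molecules at ωB97M-V/def2-TZVP//B3LYP-D3(BJ)/def2-SVP in the gas phase. Set against B3LYP-D3(BJ)/def2-SVP, ωB97M-V/def2-TZVP//B3LYP-D3(BJ)/def2-SVP raises the barrier, counted from the separated molecules, by 4.2 kcal/mol, both in electronic energy in the gas phase. Its companion number is a reaction energy in electronic energy between the separate, relaxed molecules of the two sides at ωB97M-V/def2-TZVP//B3LYP-D3(BJ)/def2-SVP in the gas phase that comes to -37.9 kcal/mol.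

The remaining level has a reaction energy in electronic energy between the separate, relaxed molecules of the two sides at ωB97X-D/def2-TZVP//B3LYP-D3(BJ)/def2-SVP in the gas phase that comes to -35.2 kcal/mol. For the saddle point it returns a 16.2 kcal/mol barrier in electronic energy above the separated molecules at ωB97X-D/def2-TZVP//B3LYP-D3(BJ)/def2-SVP in the gas phase. Set against B3LYP-D3(BJ)/def2-SVP, ωB97X-D/def2-TZVP//B3LYP-D3(BJ)/def2-SVP raises the barrier, counted from the separated molecules, by 6.0 kcal/mol, both in electronic energy in the gas phase.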